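`FC(F)(F)[C:8]([CH:2]=[C:9]=[O:6])=[O:7].CS[C:5]#[CH:1]>>CS[c:5]1[o:7][c:8](C(F)(F)F)[cH:2][c:9](=[O:6])[cH:1]1`

`FC(F)(F)[C:8]([CH:2]=[C:9]=[O:6])=[O:7].C[C:5]#[CH:1]>>C[c:5]1[o:7][c:8](C(F)(F)F)[cH:2][c:9](=[O:6])[cH:1]1`

As drawn, from left to right, either reaction is a [4+2] cycloaddition of an alpha-oxoketene with an alkyne to a 4H-pyran-4-one.

A single group separates the two structures: C5 of the alkyne carries a methylthio group in the methylthio member and a methyl group in the methyl member. The rest of the drawing is common to both. The alkyne is terminal, with hydrogen on C1. The other molecule is an alpha-oxoketene: C2 bears one hydrogen and stands between the ketene carbon C9, doubly bonded to O6, and the ketone carbon C8, doubly bonded to O7 and carrying a trifluoromethyl group. Two bonds form, O7-C5 and C9-C1, and no bond breaks as drawn. C5-C1 drops to a double bond. O7-C8 drops to a single bond, C2-C9 drops to a single bond, and C8-C2 rises to a double bond. The changed group sits directly on C5, an atom that gains a bond, here to O7. Each product contains a ring of six atoms. Its ring path runs O7, C5, C1, C9, C2, C8 and back to O7, with O6 as the carbonyl oxygen on C9, the trifluoromethyl group on C8 and the changed group on C5.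

For either member a barrier is the height above the separated molecules; two barriers that lie 1.0 kcal/mol or less apart count as too close to call; all barriers here are electronic energies from one level, B3LYP-D3(BJ)/def2-SVP; the energies in both media rest on the geometries optimised in the gas phase. The methylthio member comes to a barrier of 2.1 kcal/mol in the gas phase, the methyl member to one of 9.8 kcal/mol; the gap is 7.7 kcal/mol, and the lower barrier is the methylthio member's. For the methylthio member the barrier in a conductor-like polarizable continuum model of toluene is 3.4 kcal/mol, for the methyl member it is 10.8 kcal/mol: the two lie 7.4 kcal/mol apart, and the methylthio member has the lower barrier. From the gas phase to the conductor-like model of toluene the methylthio member's barrier moves by +1.3 kcal/mol and the methyl member's by +1.0 kcal/mol; the methyl member's barrier less the methylthio member's makes a gap of +7.7 kcal/mol before the change and of +7.4 kcal/mol after, a move of 0.3 kcal/mol. For the 299 pairs counted in this class, which 216 reactions make up, a barrier's move has a median size of 1.4 kcal/mol, a gap's move one of 0.2 kcal/mol, and eight of ten gaps move by no more than 0.4 kcal/mol; the order that is called in the gas phase, in 196 pairs, stands in the conductor-like model of toluene in 181, is turned round in none and is too close to call in 15; this pair is one of those counted. If a further pair of this class is in question, the gap in the conductor-like model of toluene is estimated as the gap in the gas phase, plus or minus 0.4 kcal/mol in eight cases of ten; the barriers themselves move at least twice as far: 1.4 kcal/mol in the median against 0.2 kcal/mol; these numbers leave aside how near the continuum model comes to the truth. For this pair the gap's move is 0.3 kcal/mol: within the 0.4 kcal/mol of eight in ten; the pair's order holds: the methylthio member has the lower barrier in the gas phase and in the conductor-like model of toluene.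

How often such an estimate holds was counted on some computed cases of the class; for further cases it may hold less often.

On the same geometries the more reliable ωB97M-V/def2-TZVP gives gas-phase barriers of 9.8 kcal/mol for the methylthio member and 17.4 kcal/mol for the methyl member.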